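`CC(C)[C:7]1=[C:6](Cl)[CH2:8][S:2](=O)(=O)[CH2:1]1`

Let us start at the board with what sits where. The sulfur S2 carries two oxygens and stands between two methylene groups, C1 and C8. The chlorine stands on C6, right next to C8, and the isopropyl group stands on C7, right next to C1. Neither methylene carries a group of its own. The double bond of the ring joins C6 and C7, and the ring closes through S2, so we count five ring atoms: S2, C1, C7, C6 and C8.

Here is the reaction as drawn: `CC(C)[C:7]1=[C:6](Cl)[CH2:8][S:2](=O)(=O)[CH2:1]1>>CC(C)[C:7]([C:6](Cl)=[CH2:8])=[CH2:1].O=[S:2]=O`

As drawn, from left to right, this step is a cheletropic loss of sulfur dioxide from a 3-sulfolene to a diene.

Now we read across the arrow, bond by bond. C8-S2 breaks and C1-S2 breaks, so sulfur leaves with both its oxygens. C8-C6 rises to a double bond, C7-C1 rises to a double bond, and C6-C7 drops to a single bond. The four carbons stay joined as a chain, with the chlorine and the isopropyl group each still on its own carbon.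

What would one expect from these structures alone? The electrons of the two breaking bonds should feed the new double bonds at C1 and C8. The forecaster pictured one transition state with both carbon-sulfur bonds stretching. The forecaster judged the substitution to be mild, so it expected a single smooth stage with no intermediate. It expected the transition state to lie roughly midway, with the carbon framework partway between ring and diene. The isopropyl group on C7 was thought to have little electronic effect. The chlorine on C6 should accept some of the electron density developing at C8, so C8-S2 would stretch slightly earlier than C1-S2. On the height of the climb, the forecaster argued that two strong bonds would have to be well stretched before the conjugation of the diene could set in. Conjugation of the chlorine with the forming diene should ease that climb slightly.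

Now we go to the calculation and walk along the path. The level is B3LYP-D3(BJ)/def2-SVP in the gas phase and the energies are given in electronic energy, unless something else is named; a barrier is counted from the minimum at the reactant end of the path. By bond order is meant the Wiberg bond order in the IAO basis.

We have three things to ask of the path: where the transition state lies, what its height is, and how the two bonds to sulfur go. Where on the path do we find the transition state? The transition state lies at 52% of the stretch of the path in which the bonds change. We stop there and look at the two bonds to sulfur: at 52% of the stretch of the path in which the bonds change the electronic energy at B3LYP-D3(BJ)/def2-SVP in the gas phase is 20.8 kcal/mol above the minimum at the reactant end of the path, with C8-S2 at 2.23 Å (bond order 0.39), C1-S2 at 2.41 Å (0.30).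

How high is this point, counted from the ring? The calculation gives a 20.8 kcal/mol barrier in electronic energy above the minimum at the reactant end of the path at B3LYP-D3(BJ)/def2-SVP in the gas phase. Beside it we set a 36.0 kcal/mol barrier in electronic energy above the minimum at the reactant end of the path at ωB97M-V/def2-TZVP//B3LYP-D3(BJ)/def2-SVP in the gas phase. Turning to the height, the blind forecast of 33.0 kcal/mol for the barrier in electronic energy above the minimum at the reactant end of the path at B3LYP-D3(BJ)/def2-SVP in the gas phase was 12.2 kcal/mol too high. The blind forecast that the transition state would be central holds: judged by how far the bond changes have come, the transition state is central.

Do the two bonds to sulfur change together or one after the other? We take each bond on its own and ask where its change reaches the midpoint. C8-S2 reaches half of its change at 52% of the stretch of the path in which the bonds change. C1-S2 reaches half of its change at 45% of that stretch. As to the sequence, the blind forecast that C8-S2 would change before C1-S2 along the path has the numbers leaning against it: they put C1-S2 ahead, though not by enough on every measure for a firm call.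

And the path as a whole, what shape does it have? The forecast that the path would run in one stage holds: along the path the bonds change in one stage.

We now move on along the path and read the same two bonds again. At 98% of the stretch of the path in which the bonds change the electronic energy at B3LYP-D3(BJ)/def2-SVP in the gas phase is 10.5 kcal/mol above the minimum at the reactant end of the path, with C8-S2 at 2.75 Å (bond order 0.08), C1-S2 at 2.86 Å (0.05). At 98% of that stretch the path is not yet at its end: the energy there lies 7.5 kcal/mol above the minimum at the product end of the path. For the whole step we have a reaction energy in electronic energy between the minima at the two ends of the path at B3LYP-D3(BJ)/def2-SVP in the gas phase that comes to 3.0 kcal/mol. Oxidised sulfur needs a larger basis than def2-SVP. B3LYP-D3(BJ)/def2-SVP puts this step's reaction energy too low: on the same geometries ωB97M-V/def2-TZVP gives +16.2 kcal/mol.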